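The forecaster reasoned on seeing `O(c1nc(n[c:8](n1)[Cl:9])Nc1ccc(cc1)N1C(=O)COCC1)CCN.[NH:4]1CCCC1>>C1COCC(=O)N1c1ccc(Nc2n[c:8]([NH+:4]3CCCC3)nc(n2)OCCN)cc1.[Cl-:9]` that the step would separate charge. What happens here is an attack of a neutral amine on a heteroaryl carbon that carries chlorine. The substrate is `c1cc(ccc1N1C(=O)COCC1)Nc1nc(OCCN)n[c:8](n1)[Cl:9]` and the pyrrolidine is `[NH:4]1CCCC1`. Between reactants and products, C8-N4 forms and C8-Cl9 breaks, and N4 bears a formal positive charge in the product.

The forecaster argued that no base would be present to remove the proton from N4. It reasoned that in the gas phase only the attraction within the ion pair would stabilise the separated charges. The forecaster judged that the two ring nitrogens flanking C8 and the inductive pull of the chlorine would activate that carbon. It also reasoned that the alkoxy and arylamino groups would donate electron density to the ring and make it noticeably less electrophilic. Pyrrolidine was thought to be a strong, compact nucleophile with little penalty on approach. The forecaster concluded that the barrier would still have to pay for the separation of charge in the gas phase.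

For the transition state, the forecaster reasoned that the nitrogen would have to bind closely before chloride could leave. It expected the forming bond, C8-N4, to be fairly short at that point. It expected C8-Cl9 to be clearly stretched beyond its usual length as C8 pyramidalised and chloride began to depart.

Now the calculation. The energies and coordinates are those of OrbMol v2 (a neural network potential). Throughout, gas-phase electronic energy is meant, measured from the separated molecules.

For this step the computation shows a barrier of 5.5 kcal/mol. The blind forecast of 23.0 kcal/mol for the barrier came out 17.5 kcal/mol too high. One starting conformer stands behind the barrier.

For the structure of the saddle point, Wiberg bond orders and charges were computed with GFN2-xTB. Between the two partners, the substrate has taken up electron density at the saddle point, and the pyrrolidine has given up electron density at the saddle point.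

The transition state shows a C8-N4 bond order of 0.49 at the saddle point and C8-N4 at 1.82 Å in the transition structure. The guess of 1.72 Å for C8-N4 came out 0.10 Å too short. The optimised product has a C8-N4 distance of 1.48 Å at the product end.

The carbon-chlorine bond comes next. The reactant shows C8-Cl9 at 1.73 Å in the path's first minimum. The transition state has a C8-Cl9 bond order of 0.88 at the saddle point and C8-Cl9 at 1.81 Å at the saddle. The forecast of 2.20 Å for C8-Cl9 turned out 0.39 Å too long. The potential imitates ωB97M-V/def2-TZVPD. The energy of the saddle point was lowered by three tenths of a kcal/mol, to agree with DFT on related steps.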